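A: As drawn, `FC(F)(F)/[CH:9]=[CH:5]/[O:6][CH2:3][CH:4]=[CH2:8]` carries a trifluoromethyl group on C9, and C9 is double-bonded to C5. C5 holds O6, and O6 is joined to the methylene carbon C3. C3 is bonded to C4, and C4 is double-bonded to the methylene end C8.

B: And the stretch from C3 to C8, does it bear any substituent?

A: None. The one group beyond hydrogen on these six atoms is the trifluoromethyl group, and it stands at an end of the chain.

B: Which bonds must change?

A: C9-C8 forms and O6-C3 breaks. C5-O6 rises to a double bond, and so does C3-C4. C9-C5 drops to a single bond, and so does C4-C8. Written out with labels, the step is `FC(F)(F)/[CH:9]=[CH:5]/[O:6][CH2:3][CH:4]=[CH2:8]>>FC(F)(F)[C@H:9]([CH2:8][CH:4]=[CH2:3])[CH:5]=[O:6]`.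

B: Where is the fork, if those bonds are the same on both paths?

A: It lies in the shape. The reacting atoms form a ring of six atoms at the transition state, once as a boat and once as a chair. The boat path leads to `[CH2:3]=[CH:4][CH2:8][C@H:9]([CH:5]=[O:6])C(F)(F)F` and the chair path leads to `[CH2:3]=[CH:4][CH2:8][C@@H:9]([CH:5]=[O:6])C(F)(F)F`. These two drawn products are mirror images, and the configuration drawn at C9 is arbitrary, since each path gives both.

B: What would one make of that from the structures alone?

A: The forecaster reasoned that the boat would suffer from eclipsing along the breaking and forming bonds. It reasoned that the two flagpole atoms would be compressed as well. The forecaster thought that the trifluoromethyl group would have no close partner across the ring in the chair, and that it would be pushed toward the allyl part in the boat. The forecaster expected that the chair path would have the lower barrier. The forecaster judged that the eclipsing and the flagpole contact would set the size of that gap. What follows is electronic energy at ωB97M-V/def2-TZVP on geometries from B3LYP-D3(BJ)/def2-SVP in the gas phase wherever nothing else is named, with each barrier counted from the reactant at its lowest located minimum. As to the two barriers, the blind forecast that the chair path would have the lower barrier holds: the barrier in electronic energy above the reactant at its lowest located minimum at ωB97M-V/def2-TZVP//B3LYP-D3(BJ)/def2-SVP in the gas phase on the chair path, 33.1 kcal/mol, is lower than that on the boat path, 37.2 kcal/mol.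

B: And the size of the gap?

A: The blind forecast of 6.0 kcal/mol for the gap by which the chair path would lie below the other, both barriers taken in electronic energy above the reactant at its lowest located minimum at ωB97M-V/def2-TZVP//B3LYP-D3(BJ)/def2-SVP in the gas phase, came out 1.9 kcal/mol too large, which counts as a hit. In the calculation, the barrier in electronic energy above the reactant at its lowest located minimum at ωB97M-V/def2-TZVP//B3LYP-D3(BJ)/def2-SVP in the gas phase of the chair path lies 4.1 kcal/mol below that of the boat path. The chair path is favoured over the boat path, of the paths computed.

B: Does the level used for the geometries have anything to add?

A: The barrier in electronic energy above the reactant at its lowest located minimum at B3LYP-D3(BJ)/def2-SVP in the gas phase on the boat path, 31.2 kcal/mol, is higher than that on the chair path, 27.6 kcal/mol.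

B: And the two products?

A: The reaction energy in electronic energy between the separate, relaxed molecules of the two sides at ωB97M-V/def2-TZVP//B3LYP-D3(BJ)/def2-SVP in the gas phase on the boat path, -15.0 kcal/mol, and that on the chair path, -14.8 kcal/mol, are about the same. The small gap between them can only come from the conformers computed.

B: Then on to the transition states. How far has each bond come?

A: Charges are IAO charges and bond orders are Wiberg bond orders in the IAO basis, at B3LYP-D3(BJ)/def2-SVP. The boat saddle point has 2.40 Å for C9-C8 and 1.99 Å for O6-C3 at the boat transition state, and at the boat transition state, C9-C8 is less advanced than O6-C3. The chair saddle point has 2.35 Å for C9-C8 and 1.93 Å for O6-C3 at the chair transition state, and at the chair transition state, O6-C3 is further along than C9-C8. The transition state is central in both paths.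

B: Set bond beside bond, then.

A: For the forming bond, C9-C8 at the boat transition state, 2.40 Å, is longer than that bond at the chair transition state, 2.35 Å. For the breaking bond, O6-C3 at the chair transition state, 1.93 Å, is shorter than that bond at the boat transition state, 1.99 Å.

B: What about the charges?

A: The two paths are about the same in the charge on O6, the charge on C3 and the charge on C8, all at the transition state. At C9, the boat path has -0.26 e on C9 at the boat transition state, and the chair path has -0.24 e on C9 at the chair transition state.

B: Does the O6-C3 distance at the transition state go with the barrier in this pair?

A: In this pair the lower barrier in electronic energy above the reactant at its lowest located minimum at ωB97M-V/def2-TZVP//B3LYP-D3(BJ)/def2-SVP in the gas phase goes with the shorter O6-C3 distance at the transition state.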